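The question is which bonds change in the step `O=[C:6]=[CH:1]Cl.COC(C[CH:9]=[O:3])OC>>COC(C[C@@H:9]1[C@@H:1](Cl)[C:6](=O)[O:3]1)OC` and how high its barrier is.

On the ketene side, C6 is the central carbon: it holds a double bond to its oxygen and a double bond to C1. C1 bears one chlorine and one hydrogen. On the other side, C9 is an aldehyde carbon, with one hydrogen and a double bond to O3. Next to C9 stands a methylene group, and beyond that comes a carbon bearing two methoxy groups and one hydrogen, an acetal carbon two bonds from C9. That acetal carbon and its two methoxy groups reappear unchanged in the product.

In the product, C1 is bonded to C9 and C6 is bonded to O3. The ring that results has four atoms, in the order C1, C6, O3, C9, and it carries a carbonyl oxygen on C6, which makes it a beta-lactone. Two bonds form: C1-C9 and C6-O3. C1-C6 drops to a single bond, and C9-O3 drops to a single bond. Counted by neighbours, C1 goes from three to four, C6 from two to three, C9 from three to four and O3 from one to two. The chlorine stays on C1 and the hydrogen stays on C9, and every atom of the two partners is found in the product. C1 and C9 each end up with four different substituents, and the drawn product `COC(C[C@H]1OC(=O)[C@@H]1Cl)OC` specifies the configuration at both.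

Each number in a solvent rests on single points at the gas-phase geometries, in electronic energy at B3LYP-D3(BJ)/def2-SVP, and is set against the gas phase; the barrier is counted from the complex of the two partners; up to 0.5 kcal/mol counts as about the same. The calculation gives this step a barrier of 18.1 kcal/mol in the gas phase. For acetonitrile, the conductor-like model lowers the barrier by 1.6 kcal/mol; SMD lowers it by 2.6 kcal/mol. For toluene, the conductor-like model lowers the barrier by 0.8 kcal/mol; SMD lowers it by 1.4 kcal/mol. In the conductor-like model the barrier comes out 0.8 kcal/mol lower in acetonitrile than in toluene. Charges are IAO charges. The labelled atoms are C1 and C6 of the ketene unit and C9 and O3 of the aldehyde group, and at them the C1-C9 and C6-O3 bonds form, C1-C6 drops to a single bond and C9-O3 drops to a single bond. The labelled atoms bear 0.12 e less charge, whatever its sign, at the transition state than at the reactant end of the path. In every 100 steps computed alike whose labelled atoms bear over 0.10 e less charge, signs aside, at the transition state, acetonitrile in the conductor-like model lowers the barrier in 31, raises it in 33 and leaves it about the same in 36: this step belongs to the 31 with the lower barrier; in SMD acetonitrile lowers this step's barrier.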